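`[CH3:5][OH:1].N#Cc1cccc([C:2](C(F)(F)F)=[O:9])c1>>[CH2:5]=[O:1].N#Cc1cccc([C@@H:2](C(F)(F)F)[OH:9])c1`

`[CH3:5][OH:1].FC(F)(F)[C:2](C1OCCO1)=[O:9]>>[CH2:5]=[O:1].FC(F)(F)[C@H:2](C1OCCO1)[OH:9]`

Read from left to right, both reactions drawn here are of one class: each is an uncatalysed transfer of two hydrogens from an alcohol to a carbonyl group.

Same in both, the 3-cyanophenyl member and the 1,3-dioxolan-2-yl member alike: the alcohol is methanol, with H1 on O1 and H5 on C5. The partner is a trifluoromethyl ketone, its carbonyl carbon C2 double-bonded to O9, and the trifluoromethyl group sits on C2.

Bond changes, same labels in both. H5-C2 forms and H1-O9 forms. H5-C5 breaks and O1-H1 breaks. C5-O1 rises to a double bond, and C2-O9 drops to a single bond.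

Now the one thing that differs: the other group on C2. It sits directly on a reacting atom, the carbon that gains H5.

The 3-cyanophenyl member has a six-membered benzene ring in that spot, with the cyano group meta to the point of attachment. The 1,3-dioxolan-2-yl member has a saturated five-membered ring there, made of three carbons and two oxygens and attached through the carbon between the two oxygens.

Products, for my notes: the methanol part ends up as formaldehyde, with C5 and O1 as its carbon and oxygen. The ketone ends up as a secondary alcohol, where C2 carries the former H5, the trifluoromethyl group, the varied group and O9, and O9 carries the former H1. Each product alcohol is drawn as a single stereoisomer at C2.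

Both media use one set of geometries, optimised in the gas phase; the kind of energy and the level stay the same throughout: electronic energy, at B3LYP-D3(BJ)/def2-SVP; a barrier means, for both members, the height above the separated molecules; which barrier is the lower is said only for gaps over 1.0 kcal/mol.

The 3-cyanophenyl member comes to a barrier of 20.5 kcal/mol in the gas phase, the 1,3-dioxolan-2-yl member to one of 13.8 kcal/mol; between the two lies a gap of 6.7 kcal/mol, the 1,3-dioxolan-2-yl member being the lower.

The 3-cyanophenyl member's barrier stands at 21.8 kcal/mol and the 1,3-dioxolan-2-yl member's at 15.1 kcal/mol in a conductor-like polarizable continuum model of toluene; the 1,3-dioxolan-2-yl member's is the lower by 6.7 kcal/mol.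

Set against the gas phase, the conductor-like model of toluene moves the 3-cyanophenyl member's barrier by +1.3 kcal/mol and the 1,3-dioxolan-2-yl member's by +1.3 kcal/mol; the gap, the 1,3-dioxolan-2-yl member's barrier less the 3-cyanophenyl member's, stays at -6.7 kcal/mol: unchanged to the tenth.

With 250 pairs of 226 reactions of this class counted, the same change of medium moves a barrier by 1.4 kcal/mol in the median and a pair's gap by 0.2 kcal/mol, sizes without sign; eight of ten gaps move by 0.5 kcal/mol or less; 136 of the pairs have a gap that is called in the gas phase: in the conductor-like model of toluene the order is kept in 121 of these, turned round in none and too close to call in 15; this pair is among those counted.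

For a further pair of this class, the estimate of the gap in the conductor-like model of toluene is the gap in the gas phase, to within 0.5 kcal/mol in eight cases of ten; the barriers themselves move at least twice as far: 1.4 kcal/mol in the median against 0.2 kcal/mol; how true the continuum model is lies outside these numbers.

For this pair the gap's move is 0.0 kcal/mol: within the 0.5 kcal/mol that covers eight cases of ten; and the order stands: the lower barrier is the 1,3-dioxolan-2-yl member's in the gas phase and in the conductor-like model of toluene.

How often such an estimate holds was counted on some computed cases of the class; for further cases it may hold less often.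

Outside that comparison, on the same geometries, the more reliable ωB97M-V/def2-TZVP gives gas-phase barriers of 29.6 kcal/mol for the 3-cyanophenyl member and 23.6 kcal/mol for the 1,3-dioxolan-2-yl member.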